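Only the drawing is safe to begin with: `CC(C)O[CH2:6][CH2:8][O:2][CH:9]=[O:1]>>CC(C)O[CH:6]=[CH2:8].[O:2]=[CH:9][OH:1]`. C6 holds the isopropoxy group and H6, and it is joined to the methylene carbon C8. C8 holds the ester oxygen O2. O2 is bonded to the formate carbon C9, and C9 bears the carbonyl oxygen O1.

The step drawn here, read from left to right, is an ester pyrolysis (syn elimination of an acid from a carboxylic or carbonic ester).

What must change can be read from the two sides. H6-O1 forms, H6-C6 breaks and C8-O2 breaks. C6-C8 rises to a double bond, O2-C9 rises to a double bond, and C9-O1 drops to a single bond. The reacting atoms form a ring of six atoms at the transition state.

What could one expect from this drawing alone? The forecaster reasoned that donation from the isopropoxy oxygen should lower the barrier relative to a plain alkyl ester. The forecaster reasoned that C8-O2 would stretch and break ahead of H6-C6, with the transfer of H6 completing late. It judged that both bonds would be stretched at the saddle point, and it concluded that the transition state would be central. The forecaster pictured a single saddle with no well between the two events, and it concluded that the path would run in one stage.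

Each of those claims needs a number behind it. Barriers are counted from the minimum at the reactant end of the path; unless something else is named they are given in electronic energy, in the gas phase, at B3LYP-D3(BJ)/def2-SVP. By bond order is meant the Wiberg bond order in the IAO basis, by charge the IAO charge.

Where do H6-O1, H6-C6 and C8-O2 stand at a point on the climb? At 51% of the stretch of the path in which the bonds change the electronic energy at B3LYP-D3(BJ)/def2-SVP in the gas phase is 44.9 kcal/mol above the minimum at the reactant end of the path, with H6-O1 at 1.55 Å (bond order 0.14), H6-C6 at 1.14 Å (0.71), C8-O2 at 1.98 Å (0.56).

Where does the transition state lie? The transition state comes at 65% of the stretch of the path in which the bonds change. And judged by the bonds themselves? The blind forecast that the transition state would be central holds: judged by how far the bond changes have come at the transition state, 52% on average (under 40% early, over 60% late), the transition state is central; the per cent of the stretch says where it lies on the way, which is another measure.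

How high is that saddle? The calculation gives a barrier in electronic energy above the minimum at the reactant end of the path at ωB97M-V/def2-TZVP//B3LYP-D3(BJ)/def2-SVP in the gas phase that comes to 54.6 kcal/mol. Beside it stands a barrier in electronic energy above the minimum at the reactant end of the path at B3LYP-D3(BJ)/def2-SVP in the gas phase that comes to 49.4 kcal/mol. The blind forecast of 42.0 kcal/mol for the barrier in electronic energy above the minimum at the reactant end of the path at B3LYP-D3(BJ)/def2-SVP in the gas phase was 7.4 kcal/mol too low.

Does C8-O2 really change ahead of H6-C6? The blind forecast that C8-O2 would change before H6-C6 along the path has the numbers leaning in its favour: they put C8-O2 ahead, though not by enough on every measure for a firm call. Taken bond by bond, C8-O2 is half changed at 59% of the stretch of the path in which the bonds change, H6-C6 is half changed at 65% of that stretch, and H6-O1 is half changed at 67% of that stretch.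

How many stages does the path have? The blind forecast that the path would run in one stage holds: the path has a single stage.

And past the saddle, where do H6-O1, H6-C6 and C8-O2 stand? At 75% of the stretch of the path in which the bonds change the electronic energy at B3LYP-D3(BJ)/def2-SVP in the gas phase is 43.5 kcal/mol above the minimum at the reactant end of the path, with H6-O1 at 1.11 Å (bond order 0.58), H6-C6 at 1.54 Å (0.23), C8-O2 at 2.08 Å (0.18). At 75% of that stretch the path is not yet at its end: the energy there lies 37.1 kcal/mol above the minimum at the product end of the path. The calculation finds a reaction energy of 6.4 kcal/mol in electronic energy between the minima at the two ends of the path at B3LYP-D3(BJ)/def2-SVP in the gas phase.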